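Question: when `CC[N+:6](=[CH2:8])[O-:9]` meets `C[C:1](C1OCCO1)=[CH2:5]`, which bonds can form, how high are the barriers of the rival paths, and what goes with those barriers?

All four paths start from these two molecules and close one five-membered ring from them. In the dipole, C8, N6 and O9 form the reacting chain, with N6 as its middle atom. In the alkene, C5 is a methylene end, and C1 carries the methyl group and a ring holding two oxygens. On each path C8-N6 drops to a single bond, C5-C1 drops to a single bond, and the reacting atoms form a ring of five atoms at the transition state.

The fork lies in which alkene carbon goes where. In `CC[N+:6](=[CH2:8])[O-:9].C[C:1](C1OCCO1)=[CH2:5]>>CC[N:6]1[CH2:8][CH2:5][C@:1](C)(C2OCCO2)[O:9]1`, C8-C5 forms and O9-C1 forms, and oxygen ends up on the substituted carbon. The other orientation is `CC[N+:6](=[CH2:8])[O-:9].C[C:1](C1OCCO1)=[CH2:5]>>CC[N:6]1[CH2:8][C@:1](C)(C2OCCO2)[CH2:5][O:9]1`, where C8-C1 forms and O9-C5 forms, and C8 ends up on the substituted carbon. Each orientation then goes by two names, endo and exo, with methyl as the reference group. The oxygen orientation leads to `CCN1CC[C@](C)(C2OCCO2)O1` under the endo name and `CCN1CC[C@@](C)(C2OCCO2)O1` under the exo name; the carbon orientation leads to `CCN1C[C@](C)(C2OCCO2)CO1` under both names. The products drawn for the oxygen orientation are mirror images, and the hand shown is arbitrary: each path, in either orientation, gives both enantiomers of its product.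

How far have the new bonds come at each transition state? How high is each barrier? Do the two orientations differ in their barriers, and do the two names within an orientation differ? And what goes with the barrier?

Start with the oxygen orientation, endo name: the optimised structure has lengths of 2.15 Å for C8-C5 and 2.15 Å for O9-C1 at the transition state of the endo substituted carbon at oxygen path. Progress along a bond needs a scale: bond orders are Wiberg bond orders in the IAO basis, at B3LYP-D3(BJ)/def2-SVP. On that scale, C8-C5 has covered 41% of the way to its product bond order at the transition state of the endo substituted carbon at oxygen path, and O9-C1 has covered 33% of the way to its product bond order.

The exo name in this orientation gives lengths of 2.14 Å for C8-C5 and 2.17 Å for O9-C1 at the transition state of the exo substituted carbon at oxygen path. Here C8-C5 has covered 42% of the way to its product bond order, and O9-C1 has covered 32% of the way to its product bond order.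

Now the carbon orientation, exo name, with C8-C1 and O9-C5 as the new bonds: the saddle point shows lengths of 2.16 Å for C8-C1 and 2.07 Å for O9-C5 at the transition state of the exo substituted carbon at carbon path. Here C8-C1 has covered 42% of the way to its product bond order, and O9-C5 has covered 40% of the way to its product bond order. As for the relation between these two bonds, C8-C1 and O9-C5 are about equally far along at the transition state of the exo substituted carbon at carbon path.

The endo name in this orientation has lengths of 2.14 Å for C8-C1 and 2.09 Å for O9-C5 at the transition state of the endo substituted carbon at carbon path. There C8-C1 has covered 42% of the way to its product bond order, and O9-C5 has covered 39% of the way to its product bond order.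

With the geometries in hand, the next question is the height of each barrier. Energies are given in electronic energy at ωB97M-V/def2-TZVP//B3LYP-D3(BJ)/def2-SVP in the gas phase and a barrier is counted from the separated molecules, unless something else is named. Across the four paths, in rising order of the barrier in electronic energy above the separated molecules at ωB97M-V/def2-TZVP//B3LYP-D3(BJ)/def2-SVP in the gas phase: the exo substituted carbon at oxygen path, 10.6 kcal/mol, and the endo substituted carbon at oxygen path, 11.3 kcal/mol, about the same; the exo substituted carbon at carbon path, 13.7 kcal/mol, and the endo substituted carbon at carbon path, 14.3 kcal/mol, about the same.

Within the oxygen orientation, the barrier in electronic energy above the separated molecules at ωB97M-V/def2-TZVP//B3LYP-D3(BJ)/def2-SVP in the gas phase of the exo substituted carbon at oxygen path and that of the endo substituted carbon at oxygen path lie 0.7 kcal/mol apart, which counts as about the same. On the choice between those two names, the exo substituted carbon at oxygen path and the endo substituted carbon at oxygen path lie too close to name a winner. Set against the carbon orientation, the barrier in electronic energy above the separated molecules at ωB97M-V/def2-TZVP//B3LYP-D3(BJ)/def2-SVP in the gas phase of the exo substituted carbon at oxygen path lies 3.1 kcal/mol below that of the exo substituted carbon at carbon path. The other comparison is with the endo name there: the barrier in electronic energy above the separated molecules at ωB97M-V/def2-TZVP//B3LYP-D3(BJ)/def2-SVP in the gas phase of the exo substituted carbon at oxygen path lies 3.7 kcal/mol below that of the endo substituted carbon at carbon path. The spread over all four comes to a range of 3.7 kcal/mol between the lowest and the highest value of the barrier in electronic energy above the separated molecules at ωB97M-V/def2-TZVP//B3LYP-D3(BJ)/def2-SVP in the gas phase in the series.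

Where does each saddle point stand along its path? The transition state of the endo substituted carbon at oxygen path is early, and the transition state of the exo substituted carbon at oxygen path is early. For the carbon orientation, the transition state of the endo substituted carbon at carbon path is central, and the transition state of the exo substituted carbon at carbon path is central.

Last come the two sides of each reaction: in rising order of the reaction energy in electronic energy between the separate, relaxed molecules of the two sides at ωB97M-V/def2-TZVP//B3LYP-D3(BJ)/def2-SVP in the gas phase: the endo substituted carbon at oxygen path, -37.9 kcal/mol, and the exo substituted carbon at oxygen path, -37.9 kcal/mol, about the same; the endo substituted carbon at carbon path, -34.5 kcal/mol, and the exo substituted carbon at carbon path, -34.5 kcal/mol, about the same. Does the reaction energy go along with the barrier here?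

Among the four paths, in every pair that differs in both, the lower barrier in electronic energy above the separated molecules at ωB97M-V/def2-TZVP//B3LYP-D3(BJ)/def2-SVP in the gas phase goes with the lower reaction energy between the separate, relaxed molecules of the two sides.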